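The forecaster could see the two reactants, `C[N:8]=[CH2:1]` and `C/[CH:4]=[CH:9]\C`, the product `C[N:8]1[CH2:1][CH:4](C)[CH:9]1C`, and which bonds change. It could see no energy, no length and no geometry of the saddle point. What anyone can read off the drawings is this. The imine has a methylene end, C1, and a nitrogen, N8, that bears a methyl group. The alkene carbons C4 and C9 each bear one methyl group. In the product C1-C4 and N8-C9 are new bonds, and the four labelled atoms make up a four-membered ring. C9-C4 drops to a single bond, and C1-N8 drops to a single bond as well.

From there the forecaster reasoned toward a barrier. It reasoned that two double bonds closing face to face into a four-membered ring have no favourable orbital match. The forecaster thought that both double bonds would therefore have to give up much of their bonding while the new single bonds were still weak, and it expected that to make the barrier high. It also expected the tension of the small ring to add to the height of the saddle point, though it thought that two new single bonds in place of two double-bond components would pay part of that back.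

On the two new bonds the forecaster expected unequal lengths. The forecaster pictured C1 as an unsubstituted, electrophilic end that would reach C4 readily, so it expected the carbon-carbon contact to be the shorter of the two. The nitrogen was thought to be the more encumbered and less electrophilic end, so its contact with C9 should stay longer. The forecaster argued that positive charge building on C9 would be steadied by the methyl group there. On the look of the saddle point as a whole, the forecaster expected both new bonds to be fairly long and the geometry to stand in the middle between the reactants and the product.

Now the calculation, geometry to begin with. The four-membered ring at the saddle point has C1-C4 at 1.99 Å and N8-C9 at 2.13 Å at the transition state. A word on the bonding measures: the bond orders are of Wiberg's kind, in the IAO basis and the charges are IAO charges, at B3LYP-D3(BJ)/def2-SVP on the data set's geometries. On how far each new bond has come: C1-C4 has made 44% of its change in bond order at the transition state, and N8-C9 has made 32% of its change in bond order. On the pair as a whole: the two forming bonds have made 38% of their change in bond order on average. The calculation gives a bond order of 1.20 for C9-C4 and a bond order of 1.28 for C1-N8 for the two former double bonds. Among the charges it gives C9 with a charge of 0.12 e and N8 with a charge of -0.47 e.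

The next question is how high the saddle point stands. For the energies, the level is B3LYP-D3/TZVP in the gas phase and the energies are given in electronic energy, unless something else is named; a barrier is counted from the separate reactants, each as the data set optimised it on its own. The RGD1 data set gives the energies, at B3LYP-D3/TZVP; ours, on the set's geometries, are the bond orders and charges, at B3LYP-D3(BJ)/def2-SVP; the set assigned the saddle point to this reaction with a trained classifier, and it reports no path followed from it at a DFT level. The calculation gives a barrier of 68.1 kcal/mol in electronic energy at B3LYP-D3/TZVP in the gas phase (above the separate reactants, each as the data set optimised it on its own). For the balance between the two sides it gives a reaction energy in electronic energy at B3LYP-D3/TZVP in the gas phase (between the molecules of the two sides, each as the data set optimised it on its own) that comes to -11.2 kcal/mol. Opening the ring again meets a 79.3 kcal/mol reverse barrier in electronic energy at B3LYP-D3/TZVP in the gas phase (above the product as the data set optimised it on its own).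

That leaves the verdicts, item by item. On the carbon-carbon contact: the blind forecast of 2.05 Å for C1-C4 at the transition state came out 0.06 Å too long, which counts as a hit. On the nitrogen-carbon contact: the forecast of 2.35 Å for N8-C9 came out 0.22 Å too long. On the place of the saddle point between the two sides: the blind forecast that the transition state would be central does not hold: the transition state is early. On the height: the blind forecast of 46.0 kcal/mol for the barrier in electronic energy at B3LYP-D3/TZVP in the gas phase (above the separate reactants, each as the data set optimised it on its own) came out 22.1 kcal/mol too low.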